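`CC[N+:2](=[CH2:9])[O-:7].COC(=O)OC[C:6]#[CH:8]`

An ethyl group sits on the nitrogen N2 in the reaction `CC[N+:2](=[CH2:9])[O-:7].COC(=O)OC[C:6]#[CH:8]>>CC[N:2]1[CH2:9][CH:8]=[C:6](COC(=O)OC)[O:7]1`. N2 carries two other neighbours: the methylene carbon C9, joined to it by a double bond, and the oxygen O7, joined to it by a single bond. N2 bears a formal positive charge and O7 a formal negative charge, and the atoms C9, N2 and O7 make up the nitrone. The second molecule is a terminal alkyne, in which C8 carries a hydrogen and is joined to C6 by a triple bond. C6 carries a methylene group, and the oxygen on that methylene group belongs to a carbonate ester with a methoxy group at its far side. Two bonds form as the molecules meet: C9-C8 forms between the methylene carbon and the terminal alkyne carbon, and O7-C6 forms between the oxygen and the substituted alkyne carbon. At the same atoms, C9-N2 drops to a single bond and C8-C6 drops to a double bond. The product contains a new ring of five atoms, in which N2 and O7 are neutral. For this reaction's class there is a card (the numbers of one class's reactions, counted together), made from 55 reactions that we computed ourselves; as drawn, each is a 1,3-dipolar cycloaddition of a nitrone to an alkyne; they all pair a nitrone with a terminal alkyne; the card takes, of each reaction, the path that bonds the substituted carbon of the alkyne to the oxygen end of the dipole. The level is ωB97M-V/def2-TZVP//B3LYP-D3(BJ)/def2-SVP in the gas phase, the energies are electronic, and a barrier counts from the separated molecules. The barriers on the card centre on a median of 10.6 kcal/mol and, for eight of ten, stay between 8.0 kcal/mol and 12.7 kcal/mol. As an estimate for a member left out, the median of the others has a mean absolute error of 1.5 kcal/mol; for 67% of the members it lies within two kcal/mol. Estimated from the other members alone, this reaction's barrier is 10.6 kcal/mol. Calculated, this reaction's barrier is 9.6 kcal/mol. This barrier lies inside the span in which eight of ten of the card's barriers lie. The estimate missed by 1.0 kcal/mol, too high; that is smaller than the card's mean error of 1.5 kcal/mol. At the saddle point, C9-C8: between 2.13 Å and 2.20 Å in eight of ten of the card's reactions, 2.16 Å by the card's estimate, 2.15 Å in the calculation; O7-C6: between 2.07 Å and 2.24 Å in eight of ten of the card's reactions, 2.16 Å by the card's estimate, 2.15 Å in the calculation.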